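`N[C:3](=[O:8])[C@@H:5]1[NH:9][CH2:4]1`

The bonds change in a ring of five atoms at the saddle point: C3, O8, C4, N9 and C5. Here is how a bench chemist can walk round it, starting from the drawn structures.

The reactant `N[C:3](=[O:8])[C@@H:5]1[NH:9][CH2:4]1` is a three-membered ring of C5, N9 and C4, with a carboxamide group hanging from C5 through C3. The product `[H]/[N:9]=[CH:5]/[CH2:4][O+:8]=[C-:3]N` is an open chain. To get from one to the other, the carbonyl oxygen O8 has to reach the ring methylene C4, and O8-C4 forms. In the same step C4-N9 breaks, which opens the small ring, and C3-C5 breaks, which cuts the amide carbon away from its old neighbour. C5 and N9 stay joined, and C5-N9 rises to a double bond, giving the imine end of the chain. What remains at the other end is C3 carrying its amino group and a formal negative charge, next to O8 with a formal positive charge. In the whole reaction, written `N[C:3](=[O:8])[C@@H:5]1[NH:9][CH2:4]1>>[H]/[N:9]=[CH:5]/[CH2:4][O+:8]=[C-:3]N`, one bond forms and two break.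

A product drawn with separated charges, made by cutting a carbon-carbon bond, raises plain questions. How high is the barrier? How does the product minimum stand against the reactant minimum? And how do these numbers differ from one level of theory to another, when the structures are kept as they were optimised? A word on conventions comes before any energy: barriers are counted from the minimum at the reactant end of the path; unless something else is named they are given in electronic energy, in the gas phase, at B3LYP-D3(BJ)/def2-SVP.

For the climb to the saddle point, keeping the structures of the saddle point and of the minima on both sides as B3LYP-D3(BJ)/def2-SVP gave them, the barrier in electronic energy above the minimum at the reactant end of the path in the gas phase is 80.7 kcal/mol at B3LYP-D3(BJ)/def2-SVP, 80.5 kcal/mol at B3LYP/def2-SVP and 80.3 kcal/mol at ωB97M-V/def2-TZVP.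

Now the reaction energies, in the same order of levels. On the geometry's own level the calculation finds a reaction energy in electronic energy between the minima at the two ends of the path at B3LYP-D3(BJ)/def2-SVP in the gas phase that comes to 39.8 kcal/mol. Leaving out the dispersion term yields a reaction energy in electronic energy between the minima at the two ends of the path at B3LYP/def2-SVP//B3LYP-D3(BJ)/def2-SVP in the gas phase that comes to 38.7 kcal/mol. The third level has a reaction energy in electronic energy between the minima at the two ends of the path at ωB97M-V/def2-TZVP//B3LYP-D3(BJ)/def2-SVP in the gas phase that comes to 38.2 kcal/mol.

That leaves the shifts in the barrier. As for dispersion, at B3LYP-D3(BJ)/def2-SVP, in electronic energy, the D3(BJ) dispersion term moves the barrier, counted from the minimum at the reactant end of the path, by 0.2 kcal/mol, which counts as about the same. As for the third level, set against B3LYP-D3(BJ)/def2-SVP, ωB97M-V/def2-TZVP//B3LYP-D3(BJ)/def2-SVP moves the barrier, counted from the minimum at the reactant end of the path, by 0.3 kcal/mol, which counts as about the same, both in electronic energy in the gas phase.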